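Let us put the step on the board: `Br[C:1]([CH:4]=[CH2:3])=[CH2:6].C/[N:2]=[CH:9]/c1cccc([N+](=O)[O-])c1>>C[N:2]1[CH2:6][C:1](Br)=[CH:4][CH2:3][C@H:9]1c1cccc([N+](=O)[O-])c1`. Bromine sits on C1, right beside the methylene end C6, and C4 joins C1 to the other methylene end, C3. In the other molecule a methyl group sits on N2, and C9 carries an aryl ring with a nitro group on it. Reading across the arrow, C3-C9 forms and C6-N2 forms. C9-N2 drops to a single bond. C1-C6 and C3-C4 each drop to a single bond, while C4-C1 rises to a double bond. The drawn product is a six-membered ring containing N2, with the bromine still on C1. The path we want is the exo one.

The step drawn here, read from left to right, is a hetero-Diels-Alder reaction of a diene with a heterodienophile.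

What might we say before any energy is on the board? The forecaster judged the uncatalysed imine a poor partner. The diene should be only modestly activated. The forecaster expected the bromine to do little for the barrier. The forecaster reasoned that the nitro group would help somewhat by making the imine a better acceptor. For the far end of the path, the forecaster reasoned that two pi bonds would be traded for two sigma bonds. The new ring was expected to cost little, and the reaction would run downhill.

Now we need a convention for the climb. Here the level is ωB97M-V/def2-TZVP//B3LYP-D3(BJ)/def2-SVP in the gas phase, energies are told in electronic energy and a barrier is measured from the separated molecules, save where something else is named.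

For this saddle point the calculation gives a barrier that comes to 22.0 kcal/mol in electronic energy above the separated molecules at ωB97M-V/def2-TZVP//B3LYP-D3(BJ)/def2-SVP in the gas phase.

The blind forecast of 27.0 kcal/mol for the barrier in electronic energy above the separated molecules at ωB97M-V/def2-TZVP//B3LYP-D3(BJ)/def2-SVP in the gas phase proved 5.0 kcal/mol too high.

Now we start the count at the complex of the two partners, where we find a barrier that comes to 26.9 kcal/mol in electronic energy above the complex of the two partners at ωB97M-V/def2-TZVP//B3LYP-D3(BJ)/def2-SVP in the gas phase.

How far apart do the two zeros lie? Counted from the complex of the two partners the barrier in electronic energy at B3LYP-D3(BJ)/def2-SVP in the gas phase is 6.6 kcal/mol higher than counted from the separated molecules. The depth of the complex is no sharp number here: in a double-zeta basis close partners borrow each other's basis functions, and that lowers both the complex and the transition state by a few kcal/mol against the separated molecules.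

Next we hold the structures still and change only the method. In the calculation, one set of structures, the saddle point and the minima on both sides as optimised at B3LYP-D3(BJ)/def2-SVP, gives a barrier in electronic energy above the separated molecules in the gas phase of 14.4 kcal/mol at B3LYP-D3(BJ)/def2-SVP, 18.4 kcal/mol at B3LYP-D3(BJ)/def2-TZVP, 15.6 kcal/mol at PBE0-D3(BJ)/def2-TZVP, 18.1 kcal/mol at ωB97X-D/def2-SVP and 22.0 kcal/mol at ωB97M-V/def2-TZVP.

Now we write the shifts beside those values. With B3LYP-D3(BJ)/def2-SVP as the reference, B3LYP-D3(BJ)/def2-TZVP//B3LYP-D3(BJ)/def2-SVP gives a barrier, counted from the separated molecules, that is 4.0 kcal/mol higher, in electronic energy in the gas phase. Moving along the board, with B3LYP-D3(BJ)/def2-SVP as the reference, PBE0-D3(BJ)/def2-TZVP//B3LYP-D3(BJ)/def2-SVP gives a barrier, counted from the separated molecules, that is 1.2 kcal/mol higher, in electronic energy in the gas phase. The remaining entry reads the same way: with B3LYP-D3(BJ)/def2-SVP as the reference, ωB97X-D/def2-SVP//B3LYP-D3(BJ)/def2-SVP gives a barrier, counted from the separated molecules, that is 3.7 kcal/mol higher, in electronic energy in the gas phase.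

Where does the step lead? We write down a -23.3 kcal/mol reaction energy in electronic energy between the minima at the two ends of the path at ωB97M-V/def2-TZVP//B3LYP-D3(BJ)/def2-SVP in the gas phase. Beside it we put a -20.8 kcal/mol reaction energy in electronic energy between the minima at the two ends of the path at B3LYP-D3(BJ)/def2-SVP in the gas phase. We add a -32.4 kcal/mol reaction energy in electronic energy between the separate, relaxed molecules of the two sides at ωB97M-V/def2-TZVP//B3LYP-D3(BJ)/def2-SVP in the gas phase.

The blind forecast of -31.0 kcal/mol for the reaction energy in electronic energy between the separate, relaxed molecules of the two sides at ωB97M-V/def2-TZVP//B3LYP-D3(BJ)/def2-SVP in the gas phase proved 1.4 kcal/mol too high, which counts as a hit.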